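Which bonds have to be made and broken in `COC(OC)[C-:1]([CH:5]=[CH2:9])[N+:4]#[C:8]C>>COC(OC)[C:1]1=[CH:5][CH2:9][C:8](C)=[N:4]1`, and what barrier does this step have?

The step drawn here, read from left to right, is a 1,5-electrocyclisation of a C-vinyl nitrile ylide.

The bond to be made is C8-C9. No bond breaks: each pair of atoms joined in the reactant stays joined in the product.

The reactant is an open chain with a formal charge on each of two neighbouring atoms. C1 bears the negative charge and has three neighbours: N4, the vinyl carbon C5, and a carbon carrying one hydrogen and two methoxy groups. N4 bears the positive charge and is triply bonded to C8, and C8 carries a methyl group. At the other end of the chain, C5 bears one hydrogen and is doubly bonded to C9, a methylene end. The atoms C9, C5, C1, N4 and C8 form one unbroken chain, so joining C9 to C8 closes a ring.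

When C8-C9 forms, C5-C9 drops to a single bond and C1-C5 rises to a double bond in the same step. C8-N4, drawn triple in the reactant, is drawn double in the product.

What is new in the product is a five-membered ring of four carbons and one nitrogen, with no formal charge on any atom. C1 keeps its carbon with the two methoxy groups, C8 keeps its methyl group, and C5 and C9 keep their hydrogens.

Both barriers are electronic energies in the gas phase, counted from the reactant at its lowest located minimum, on geometries from B3LYP-D3(BJ)/def2-SVP.

From B3LYP/def2-SVP to B3LYP-D3(BJ)/def2-SVP this step's barrier goes from 13.1 kcal/mol to 12.3 kcal/mol: by -0.8 kcal/mol.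

Of its class 65 steps are computed alike: for them that move has a median of -0.8 kcal/mol, and eight of ten lie between -1.4 kcal/mol and -0.2 kcal/mol: this step lies inside that span.

Add the class's median to a barrier at B3LYP/def2-SVP: in eight of ten or more of these steps the sum lay within 0.6 kcal/mol of the barrier at B3LYP-D3(BJ)/def2-SVP; on a next step of the class allow for as much.

On this step itself 13.1 kcal/mol with the median added gives 12.3 kcal/mol, 0.0 kcal/mol from the 12.3 kcal/mol at B3LYP-D3(BJ)/def2-SVP: within that allowance; taken as it is, the barrier at B3LYP/def2-SVP misses that at B3LYP-D3(BJ)/def2-SVP by 0.8 kcal/mol; this step is one of the 65 steps counted.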